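In the diene `CC[C:6]1=[CH:5][CH:8]=[CH:3]C1`, C6 carries an ethyl group and is joined to the ring methylene, which in turn is joined to C3; C5 and C8 lie between these two ends and bear only hydrogen. The drawn ring of this molecule has five atoms, so the two double bonds are held s-cis. In the second molecule, `O=C/[CH:7]=[CH:9]/Cl`, C7 bears the aldehyde group and C9 bears chlorine, on opposite sides of the double bond. The product `CC[C@@:6]12C[C@@H:3]([CH:8]=[CH:5]1)[C@H:7](C=O)[C@H:9]2Cl` tells which bonds must change. C6-C9 forms and C3-C7 forms, so the carbon with the ethyl group is joined to the carbon with chlorine, and the unsubstituted diene end to the carbon next to the aldehyde group. C6-C5 drops to a single bond, C8-C3 drops to a single bond, C9-C7 drops to a single bond, and C5-C8 rises to a double bond. At the saddle point the reacting atoms form a ring of six atoms, in the exo arrangement. How high does this saddle point lie, and how does the answer depend on the level chosen for the energy? A convention is needed here: what follows is electronic energy at B3LYP-D3(BJ)/def2-SVP in the gas phase wherever nothing else is named, with each barrier counted from the separated molecules. On the optimised structures, with the saddle point and the minima on both sides kept as optimised at B3LYP-D3(BJ)/def2-SVP, the barrier in electronic energy above the separated molecules in the gas phase comes to 6.5 kcal/mol at B3LYP-D3(BJ)/def2-SVP, 11.6 kcal/mol at B3LYP-D3(BJ)/def2-TZVP and 9.2 kcal/mol at M06-2X/6-31G(d). What does the change of basis set amount to, with the name of the method otherwise kept? For this saddle point, going from B3LYP-D3(BJ)/def2-SVP to B3LYP-D3(BJ)/def2-TZVP//B3LYP-D3(BJ)/def2-SVP, in electronic energy in the gas phase, raises the barrier, counted from the separated molecules, by 5.1 kcal/mol. The third level is a single point on those structures as well, and here going from B3LYP-D3(BJ)/def2-SVP to M06-2X/6-31G(d)//B3LYP-D3(BJ)/def2-SVP, in electronic energy in the gas phase, raises the barrier, counted from the separated molecules, by 2.6 kcal/mol. What is released once both new bonds are made? At the geometry's own level the calculation finds a reaction energy in electronic energy between the separate, relaxed molecules of the two sides at B3LYP-D3(BJ)/def2-SVP in the gas phase that comes to -27.9 kcal/mol. The second level yields a reaction energy in electronic energy between the separate, relaxed molecules of the two sides at B3LYP-D3(BJ)/def2-TZVP//B3LYP-D3(BJ)/def2-SVP in the gas phase that comes to -20.2 kcal/mol. The third level returns a reaction energy in electronic energy between the separate, relaxed molecules of the two sides at M06-2X/6-31G(d)//B3LYP-D3(BJ)/def2-SVP in the gas phase that comes to -34.2 kcal/mol. Outside that comparison, ωB97M-V/def2-TZVP, which benchmarks usually find more accurate, gives this step a barrier of 13.2 kcal/mol and a reaction energy of -31.1 kcal/mol on the same geometries.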